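Two bonds to track in `C1[N:8](CCC2CCCCCC2)C[C@H]2C([C@@]1(CC2)C)(C)C.O=C([CH2:7][Cl:6])NC>>CNC(=O)[CH2:7][N@+:8]1(CCC2CCCCCC2)C[C@@H]2CC[C@](C)(C1)C2(C)C.[Cl-:6]`: N8-C7 forms and C7-Cl6 breaks. The change drawn is a displacement of halide from an alkyl halide by a tertiary amine.

Now the surroundings of the reacting atoms. N8 carries three carbons in the substrate: two ring methylenes and the first carbon of a side chain. That chain is two carbons long and ends in a seven-membered ring. The nitrogen sits in the three-atom bridge of a bridged bicycle. The one-carbon bridge of that bicycle carries two methyl groups, and one bridgehead carries a third. C7 is a methylene carbon, joined to Cl6 and to the amide carbonyl carbon. The amide nitrogen has one methyl group and one hydrogen. In the product, N8 carries four carbons and a formal positive charge, and chloride is the second product.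

Open questions for later me: how long are the two bonds at the saddle point, what are their bond orders, which partner gives electrons, and how large is the barrier?

Lengths come first. On the reactant side, the chloroacetamide has a C7-Cl6 distance of 1.79 Å at the start of the path. The saddle point shows N8-C7 of length 2.07 Å and C7-Cl6 at 2.32 Å at the transition state. The product side has N8-C7 at 1.51 Å at the end of the path.

Next, the bonding at the transition state. A note on definitions: GFN2-xTB provided the Wiberg bond orders and the charges. The optimised structure shows a bond order of 0.36 for N8-C7 at the saddle point, beside a bond order of 0.49 for C7-Cl6.

Which partner gives electrons? The substrate has given up charge at the transition state, and the chloroacetamide has taken up charge at the transition state.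

Energy is the last item. The neural network potential OrbMol v2 gave both energies and geometries. For the number here, numbers mean gas-phase electronic energy, measured from the two partners' complex, if nothing else is said. How high is the climb? The computation shows a 33.2 kcal/mol barrier. The path was traced from one initial conformer. The potential mimics ωB97M-V/def2-TZVPD.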